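Let us start with what is drawn on the board. The diene `[CH2:1]=[CH:8]/[CH:5]=[CH:4]/C` carries a methyl group on C4, while its other end, C1, is a bare methylene. In the enal `C/[CH:2]=[CH:9]/C=O`, C2 bears a methyl group and C9 bears the aldehyde group. Two new bonds are drawn: C1-C9 forms and C4-C2 forms. The bonds C1-C8 and C5-C4 each drop to a single bond, C8-C5 rises to a double bond, and C9-C2 drops to a single bond. The product `C[C@H]1[C@H](C)C=CC[C@@H]1C=O` is a six-membered ring with the two methyl groups and the aldehyde group on neighbouring ring carbons. At the saddle point the reacting atoms form a ring of six atoms, in the endo arrangement, with the aldehyde carbonyl group s-cis to the reacting double bond C9-C2.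

What would one expect for the energies? The forecaster reasoned that the aldehyde group would activate the enal and that the methyl group on the diene would help as a mild donor. It reasoned that the methyl group on the alkene of the enal should slow the step compared with the unsubstituted enal. With no acid at hand, the forecaster expected a barrier somewhat above that of a simple diene with the parent enal. For the reaction energy, the forecaster argued that trading two pi bonds for two sigma bonds should release much energy, and it thought that the vicinal methyl groups and the lost conjugation of the enal would take a bit of that back.

Now we need a convention: the level is ωB97M-V/def2-TZVP//B3LYP-D3(BJ)/def2-SVP in the gas phase and the energies are given in electronic energy, unless something else is named; a barrier is counted from the separated molecules. For our saddle point the calculation gives a barrier in electronic energy above the separated molecules at ωB97M-V/def2-TZVP//B3LYP-D3(BJ)/def2-SVP in the gas phase that comes to 20.2 kcal/mol. The blind forecast of 22.0 kcal/mol for the barrier in electronic energy above the separated molecules at ωB97M-V/def2-TZVP//B3LYP-D3(BJ)/def2-SVP in the gas phase came out 1.8 kcal/mol too high, which counts as a hit. On the thermodynamic side, the blind forecast of -36.0 kcal/mol for the reaction energy in electronic energy between the separate, relaxed molecules of the two sides at ωB97M-V/def2-TZVP//B3LYP-D3(BJ)/def2-SVP in the gas phase came out 3.5 kcal/mol too high.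

Next we walk through the kinds of energy. With the vibrations included, going from electronic energy to electronic energy with zero-point energy at B3LYP-D3(BJ)/def2-SVP in the gas phase raises the barrier, counted from the separated molecules, by 2.3 kcal/mol. For the thermal terms, going from electronic energy to enthalpy at B3LYP-D3(BJ)/def2-SVP in the gas phase raises the barrier, counted from the separated molecules, by 1.1 kcal/mol. Then comes a barrier in free energy (harmonic, 1 atm) above the separated molecules at ωB97M-V/def2-TZVP//B3LYP-D3(BJ)/def2-SVP in the gas phase that comes to 36.1 kcal/mol. The treatment of low modes after Grimme places each vibration's entropy between that of a harmonic oscillator and that of a free rotor, closer to the rotor the softer the vibration, while zero-point energy and enthalpy stay harmonic. With it we obtain a barrier in free energy (low modes after Grimme, 1 atm) above the separated molecules at ωB97M-V/def2-TZVP//B3LYP-D3(BJ)/def2-SVP in the gas phase that comes to 36.4 kcal/mol. Changing the standard state as well, we arrive at a barrier in free energy (low modes after Grimme, 1 M) above the separated molecules at ωB97M-V/def2-TZVP//B3LYP-D3(BJ)/def2-SVP in the gas phase that comes to 34.5 kcal/mol.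

Finally the level of theory: with the saddle point and the minima on both sides kept as optimised at B3LYP-D3(BJ)/def2-SVP, the barrier in electronic energy above the separated molecules in the gas phase comes to 13.9 kcal/mol at B3LYP-D3(BJ)/def2-SVP, 12.0 kcal/mol at PBE0-D3(BJ)/def2-SVP, 21.8 kcal/mol at ωB97X-D/def2-TZVP and 20.2 kcal/mol at ωB97M-V/def2-TZVP.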